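`[BH3-:9][NH3+:6].FC(F)(F)[C:5](C1OCCO1)=[O:1]>>[BH2:9][NH2:6].FC(F)(F)[C@@H:5](C1OCCO1)[OH:1]`

`[BH3-:9][NH3+:6].COc1cccc([C:5](C(F)(F)F)=[O:1])c1>>[BH2:9][NH2:6].COc1cccc([C@@H:5](C(F)(F)F)[OH:1])c1`

The pair shown is made of two reactions of a single class: each time, from left to right as drawn, a transfer of two hydrogens from an amine borane to a carbonyl group.

The single change between the two structures is the group on C5: the 1,3-dioxolan-2-yl member carries a 1,3-dioxolan-2-yl group there, and the 3-methoxyphenyl member a 3-methoxyphenyl group. The 1,3-dioxolan-2-yl group is a saturated ring of five atoms, two of them oxygen. The 3-methoxyphenyl group is a benzene ring with a methoxy group. The left-hand side of each reaction holds two molecules: the amine borane, with H9 on B9, H6 on N6 and formal charges on both of these heavy atoms, and a ketone, in which C5 bears a trifluoromethyl group and a double bond to O1. The right-hand side holds the uncharged boron-nitrogen molecule, lacking H9 and H6, and an alcohol. Two bonds are new on the right-hand side, H6-O1 and H9-C5. Two are gone, H6-N6 and B9-H9. C5-O1 drops to a single bond. On both sides of both reactions, the changed group sits on C5, an atom whose bonds change, and is one atom away from O1. In the 1,3-dioxolan-2-yl member, the ring carbon between the two ring oxygens is bonded to C5. In the 3-methoxyphenyl member, a ring carbon is bonded to C5, with the methoxy group meta to it.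

The level B3LYP-D3(BJ)/def2-SVP and the gas phase are common to the four reaction energies; both reaction energies are defined alike: the difference between the separate, relaxed molecules of the two sides, with the left-hand side subtracted; lower means further towards the negative; at 1.0 kcal/mol or less apart, two reaction energies are too close to call; the four numbers rest on the structures optimised at B3LYP-D3(BJ)/def2-SVP, on which the harmonic frequencies are computed at the same level; free energy is meant at 298.15 K, with each molecule as an ideal gas at 1 atm. The 1,3-dioxolan-2-yl member's reaction energy in electronic energy amounts to -33.9 kcal/mol, the 3-methoxyphenyl member's to -23.2 kcal/mol; the 1,3-dioxolan-2-yl member's reaction energy is the lower of the two, by 10.7 kcal/mol. The 1,3-dioxolan-2-yl member has a reaction energy of -31.1 kcal/mol in free energy, the 3-methoxyphenyl member one of -21.9 kcal/mol, so that the 1,3-dioxolan-2-yl member lies 9.2 kcal/mol lower. The 3-methoxyphenyl member's reaction energy less the 1,3-dioxolan-2-yl member's equals the energy of an exchange on paper, in which the 3-methoxyphenyl member's reaction runs forwards and the 1,3-dioxolan-2-yl member's backwards. The step from electronic energy to free energy changes the reaction energy of the 1,3-dioxolan-2-yl member by +2.8 kcal/mol and that of the 3-methoxyphenyl member by +1.3 kcal/mol; with its sign, the difference is +10.7 kcal/mol before and +9.2 kcal/mol after the change, 1.5 kcal/mol apart. From 255 reactions of this class 275 pairs were formed and counted: this change of the kind of energy shifts a reaction energy by 2.0 kcal/mol and the difference within a pair by 0.4 kcal/mol, median sizes; in eight pairs out of ten the difference changes by at most 0.8 kcal/mol; of 200 pairs with a lower member in electronic energy, that member is still the lower in free energy in 186, the other one in none, and the call is too close in 14; this pair is one of the pairs counted for the class. If a pair is a new one of this class, the difference in electronic energy serves as the estimate in free energy, to within 0.8 kcal/mol eight times out of ten; in 186 of the 200 ranked pairs the lower member stays the same; a difference changes by 0.4 kcal/mol in the median, a reaction energy on its own shifts by 2.0 kcal/mol: at least twice as much; agreement between the two settings is counted; the accuracy of the harmonic treatment is a separate matter. Carried over unchanged, this pair's difference would be off by 1.5 kcal/mol, outside the 0.8 kcal/mol allowed; the ranking is the same both times: the 1,3-dioxolan-2-yl member lies lower in electronic energy and in free energy.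

How often such an estimate holds was counted on some computed cases of the class; for further cases it may hold less often.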